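We begin with what is drawn on the board. The azide `Fc1ccc([N:9]=[N+:5]=[N-:4])cc1` has its aryl ring, with a fluorine at the para position, on N9, while N5 stands in the middle of the chain and N4 at the bare end. The alkyne `C[C:6]#[CH:8]` has a methyl group on C6 and a hydrogen on C8. So each molecule offers two different ends, and the two ends of one can meet the two ends of the other in two ways.

Let us draw the first pairing: `Fc1ccc([N:9]=[N+:5]=[N-:4])cc1.C[C:6]#[CH:8]>>C[c:6]1[n:4][n:5][n:9](-c2ccc(F)cc2)[cH:8]1`. Here N9-C8 forms and N4-C6 forms. This is the path of the substituted carbon at terminal nitrogen, and in its product C8, with its hydrogen, is the ring neighbour of N9. Now the second pairing: `Fc1ccc([N:9]=[N+:5]=[N-:4])cc1.C[C:6]#[CH:8]>>C[c:6]1[n:9](-c2ccc(F)cc2)[n:5][n:4][cH:8]1`. Here N9-C6 forms and N4-C8 forms. This is the path of the substituted carbon at substituted nitrogen, and in its product the methyl-bearing C6 is the ring neighbour of N9. Either product holds a ring of five atoms.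

From these drawings one would expect two influences to pull against each other. The forecaster reasoned that N4 would be the electrophilic end of the azide and N9 the nucleophilic end. It reasoned that a weak methyl donor would make C8 the richer carbon of the alkyne. The forecaster reasoned that this would pair N4 with C8 and N9 with C6. The forecaster expected that this same pairing would bring the methyl group next to the aryl group, and that the forming ring would pay a penalty for it. The forecaster judged that both biases would be weak and would nearly cancel. The forecaster judged that the two barriers would come out about the same.

What follows is electronic energy at ωB97M-V/def2-TZVP on geometries from B3LYP-D3(BJ)/def2-SVP in the gas phase, with each barrier counted from the separated molecules, wherever nothing else is named. Now the two barriers. The blind forecast that the two barriers would come out about the same holds: the barrier in electronic energy above the separated molecules at ωB97M-V/def2-TZVP//B3LYP-D3(BJ)/def2-SVP in the gas phase on the substituted carbon at substituted nitrogen path, 20.3 kcal/mol, and that on the substituted carbon at terminal nitrogen path, 20.9 kcal/mol, are about the same.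

We write the gap beside them on the board. The barrier in electronic energy above the separated molecules at ωB97M-V/def2-TZVP//B3LYP-D3(BJ)/def2-SVP in the gas phase of the substituted carbon at terminal nitrogen path and that of the substituted carbon at substituted nitrogen path lie 0.6 kcal/mol apart, which counts as about the same. The substituted carbon at substituted nitrogen path and the substituted carbon at terminal nitrogen path lie too close to name a winner.

Now we walk each path to its saddle point, and bond orders are Wiberg bond orders in the IAO basis, at B3LYP-D3(BJ)/def2-SVP. We take the substituted carbon at terminal nitrogen path now, with N9-C8 and N4-C6 in view. N9-C8 has made 22% of its change in bond order at the transition state of the substituted carbon at terminal nitrogen path, and N4-C6 has made 23% of its change in bond order. N4-C6 and N9-C8 are about equally far along at the transition state of the substituted carbon at terminal nitrogen path.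

Over on the other path we watch N9-C6 and N4-C8. N9-C6 has made 19% of its change in bond order at the transition state of the substituted carbon at substituted nitrogen path, and N4-C8 has made 26% of its change in bond order.

Let us set the two saddle points side by side and ask how far the pair of forming bonds has come on each. The mean share of their change in bond order that the two forming bonds have made at the transition state of the substituted carbon at substituted nitrogen path, 22%, and that at the transition state of the substituted carbon at terminal nitrogen path, 23%, are about the same. Where do these saddle points stand along their paths? The transition state is early in both paths.

And how evenly do the two forming bonds share the change on each path? The synchronicity at the transition state of the substituted carbon at terminal nitrogen path, 0.97, is larger than that at the transition state of the substituted carbon at substituted nitrogen path, 0.85.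

The products come next on the board. The reaction energy in electronic energy between the separate, relaxed molecules of the two sides at ωB97M-V/def2-TZVP//B3LYP-D3(BJ)/def2-SVP in the gas phase on the substituted carbon at substituted nitrogen path, -70.7 kcal/mol, and that on the substituted carbon at terminal nitrogen path, -71.1 kcal/mol, are about the same.

One line remains for us to add, a second pair of barriers. The barrier in electronic energy above the separated molecules at B3LYP-D3(BJ)/def2-SVP in the gas phase on the substituted carbon at substituted nitrogen path, 14.3 kcal/mol, and that on the substituted carbon at terminal nitrogen path, 15.2 kcal/mol, are about the same.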